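I begin with the drawing: `Cl[C:4]#[N+:2][N-:3]c1ccccc1.C[C@@H](C(F)(F)F)[CH:7]=[O:8]>>C[C@@H](C(F)(F)F)[C@@H:7]1[N:3](c2ccccc2)[N:2]=[C:4](Cl)[O:8]1`.

Chlorine sits on C4. A phenyl ring sits on N3. N2 carries a formal plus and N3 a formal minus. C7 is an aldehyde carbon, with one hydrogen and a double bond to O8. The carbon next to C7 bears a methyl group and a trifluoromethyl group, and it is a stereocentre.

The step drawn here, read from left to right, is a 1,3-dipolar cycloaddition of a nitrile imine to a carbonyl group.

Partner A is `Cl[C:4]#[N+:2][N-:3]c1ccccc1`, which bears N2, N3 and C4, and partner B is `C[C@H]([CH:7]=[O:8])C(F)(F)F`, which bears C7 and O8.

Now I count the changes. Two bonds form: C4-O8 and N3-C7. O8-C7 drops to a single bond. C4-N2 is drawn triple on the left and double on the right. N2-N3 is drawn single on both sides. The product ring holds five atoms: C7, N3, N2, C4 and O8.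

So I have my questions. How long are the two new bonds at the transition state? How far has each come? Does one run ahead of the other? Where does the saddle point lie between the two ends?

I take the geometry next. The optimised structure has lengths of 2.08 Å for C4-O8 and 2.23 Å for N3-C7 at the transition state. For comparison, the path ends with a C4-O8 distance of 1.36 Å at the product end of the path and an N3-C7 distance of 1.46 Å.

Distances alone leave me short, so I turn to bonding. Here bond orders are Wiberg bond orders in the IAO basis and charges are IAO charges, at B3LYP-D3(BJ)/def2-SVP. The new bonds stand at a C4-O8 bond order of 0.23 at the transition state and an N3-C7 bond order of 0.27. On average the two forming bonds stand at 24% of their change in bond order. At the transition state, N3-C7 and C4-O8 are about equally far along.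

What about the bonds already there? I read a C4-N2 bond order of 2.04 at the transition state, an O8-C7 bond order of 1.63 and an N2-N3 bond order of 1.34.

That settles the position. The saddle point is early. The path runs in one stage.

Which partner gives electrons? Partner A has given up 0.12 e of charge at the transition state, and partner B has taken up 0.12 e of charge at the transition state.

Now I move to energies. What follows is free energy (harmonic, 1 atm) at ωB97M-V/def2-TZVP on geometries from B3LYP-D3(BJ)/def2-SVP in the gas phase, with each barrier counted from the complex of the two partners, wherever nothing else is named.

What does it cost to bend each partner into shape? In the calculation, the electronic distortion energy of partner B at B3LYP-D3(BJ)/def2-SVP in the gas phase, 5.0 kcal/mol, is smaller than that of partner A, 12.7 kcal/mol. Between the bent partners I find an electronic interaction energy of -18.3 kcal/mol between the two distorted partners at the transition state at B3LYP-D3(BJ)/def2-SVP in the gas phase.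

How high is the step itself? The calculation gives a barrier of 11.5 kcal/mol in free energy (harmonic, 1 atm) above the complex of the two partners at ωB97M-V/def2-TZVP//B3LYP-D3(BJ)/def2-SVP in the gas phase.

Where does the step end? It ends with a reaction energy of -49.2 kcal/mol in free energy (harmonic, 1 atm) between the minima at the two ends of the path at ωB97M-V/def2-TZVP//B3LYP-D3(BJ)/def2-SVP in the gas phase.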